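Which groups sit on or next to the reacting atoms in `C/[N:5]=[N+:4](\C)[N-:9]C(=O)C(F)(F)F.C/[CH:2]=[CH:6]/[N+](=O)[O-]>>C[N:5]1[N:4](C)[N:9](C(=O)C(F)(F)F)[C@@H:6]([N+](=O)[O-])[C@@H:2]1C`? In the molecule with three nitrogens, each nitrogen carries one substituent. N5 bears a methyl group, N4 bears a methyl group, and N9 bears a carbonyl group whose carbon carries a trifluoromethyl group. In the other molecule, C2 bears a methyl group and a hydrogen, and C6 bears a nitro group and a hydrogen. Each carbon of the double bond thus has one substituent, and the two substituents differ.

How are these atoms linked and charged as drawn? The three nitrogens form an open chain with N4 in the middle. N5 and N4 are joined by a double bond, and N4 and N9 by a single bond. N4 has a formal positive charge and N9 a formal negative charge. The nitro group on C6 has its own pair of formal charges on both sides of the arrow. C2 and C6 are joined by a double bond.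

As drawn, from left to right, this step is a 1,3-dipolar cycloaddition of an azimine to an alkene.

Which bonds change, and between which atoms? Two bonds form: N5-C2 and N9-C6. The two ends of the nitrogen chain each take one carbon of the alkene, the methyl-bearing C2 going to N5 and the nitro-bearing C6 going to N9. N5-N4 drops to a single bond. C2-C6 drops to a single bond. No bond breaks as drawn.

What stands beside the atoms that bond? The methyl group on N4 sits on the atom next to N5 and also next to N9. The carbonyl carbon stands directly on N9, and the nitrogen of the nitro group stands directly on C6. The methyl groups on N5 and C2 end up on neighbouring atoms in the product.

What does the product look like? It is a saturated ring of five atoms: three nitrogens in a row and two carbons. Each ring nitrogen has its substituent still, and the formal charges of the nitrogen chain are gone. C2 and C6 are stereocentres in the drawn product. The transition state of this step has the exo shape.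

A bond's progress is the share made of its change in Wiberg bond order from end to end of the path; the energies, electronic, in the gas phase, at B3LYP-D3(BJ)/def2-SVP, count from the complex of the two partners. The barrier comes to 26.4 kcal/mol, the reaction energy to -16.3 kcal/mol. The saddle point in numbers: N5-C2 1.94 Å (bond order 0.50) and N9-C6 2.17 Å (bond order 0.33).

At the saddle point the two forming bonds have come 42% of their way on the mean; its class, 45 steps computed alike, has a median of 39%, with eight of ten from 35% to 41%: this step lies at the upper edge of that span, within a point of its end. These steps split at their median reaction energy, -26.9 kcal/mol: the more downhill half has its saddle points at a median of 38%, the other half at 40%: in this class the bonds have come less far at the saddle points of the more downhill steps; this step is of the less downhill half. Three classes, computed alike and ordered by their median reaction energies, each with that median and, behind it, the median of how far the bonds have come at its saddle points: 67 steps of the kind a diimide reduction of an alkyne: -89.5 kcal/mol, 15%; this step's own class, 45 steps: -26.9 kcal/mol, 39%; 44 steps of the kind a loss of carbon dioxide from a 1,3,4-oxathiazol-2-one to a nitrile sulfide: +8.6 kcal/mol, 62%. Within 4 points of the median of this step's class: there lie eight of ten or more of its steps, and so much a next step of the class has to allow for; less far the more downhill that next step is.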